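On the left of `CC(C)[C:1]#[CH:3].C1CO[BH:4]O1>>CC(C)[C:1](=[CH2:3])[B:4]1OCCO1`, C1 of the alkyne carries an isopropyl group, and its partner C3 is the terminal carbon with one hydrogen on it. The other molecule is a five-membered ring of one boron, two oxygens and two methylene carbons. Its boron, B4, has a ring oxygen on each side and holds the hydrogen H4. On the right, B4 is bonded to C1, next to the isopropyl group, and the former H4 is bonded to C3, which is now a methylene end. Reading across, C1-B4 forms, C3-H4 forms and B4-H4 breaks, while C1-C3 is drawn triple on the left and double on the right.

The step drawn here, read from left to right, is a hydroboration of an alkyne by a free monomeric borane, boron and hydrogen adding to one side over four centres.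

Anyone planning around a step like this wants a barrier, and a computed barrier always belongs to some level. How high is this one at the level that produced the structures? What does each other level do to that figure? And how much energy separates the two sides? The saddle point and the minima on both sides were optimised at B3LYP-D3(BJ)/def2-SVP, and each other level here is a single point on those structures. For what comes next, here the level is B3LYP-D3(BJ)/def2-SVP in the gas phase, energies are told in electronic energy and a barrier is measured from the separated molecules, save where something else is named.

Take the shifts before the barriers, beginning with the level that differs from the reference in its basis set alone. With B3LYP-D3(BJ)/def2-SVP as the reference, B3LYP-D3(BJ)/def2-TZVP//B3LYP-D3(BJ)/def2-SVP gives a barrier, counted from the separated molecules, that is 6.2 kcal/mol higher, in electronic energy in the gas phase. Now a different functional on that same basis set. With B3LYP-D3(BJ)/def2-SVP as the reference, PBE0-D3(BJ)/def2-TZVP//B3LYP-D3(BJ)/def2-SVP gives a barrier, counted from the separated molecules, that is 1.5 kcal/mol lower, in electronic energy in the gas phase. A third functional on that basis set comes next. With B3LYP-D3(BJ)/def2-SVP as the reference, ωB97X-D/def2-TZVP//B3LYP-D3(BJ)/def2-SVP gives a barrier, counted from the separated molecules, that is 3.6 kcal/mol higher, in electronic energy in the gas phase. The last level differs from the reference in both functional and basis set. With B3LYP-D3(BJ)/def2-SVP as the reference, M06-2X/6-31G(d)//B3LYP-D3(BJ)/def2-SVP moves the barrier, counted from the separated molecules, by no more than 0.8 kcal/mol, in electronic energy in the gas phase: the two values count as about the same.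

Now the barriers themselves, in the same order. The reference figure is a barrier of 30.0 kcal/mol in electronic energy above the separated molecules at B3LYP-D3(BJ)/def2-SVP in the gas phase. Next on the list stands a barrier of 36.2 kcal/mol in electronic energy above the separated molecules at B3LYP-D3(BJ)/def2-TZVP//B3LYP-D3(BJ)/def2-SVP in the gas phase. The third entry is a barrier of 28.5 kcal/mol in electronic energy above the separated molecules at PBE0-D3(BJ)/def2-TZVP//B3LYP-D3(BJ)/def2-SVP in the gas phase. The fourth entry is a barrier of 33.6 kcal/mol in electronic energy above the separated molecules at ωB97X-D/def2-TZVP//B3LYP-D3(BJ)/def2-SVP in the gas phase. The list closes with a barrier of 30.8 kcal/mol in electronic energy above the separated molecules at M06-2X/6-31G(d)//B3LYP-D3(BJ)/def2-SVP in the gas phase.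

That leaves the energy between alkyne and borane on one side and the alkenyl boron product on the other. The reference figure for the step is a reaction energy that comes to -51.4 kcal/mol in electronic energy between the separate, relaxed molecules of the two sides at B3LYP-D3(BJ)/def2-SVP in the gas phase. Next stands a reaction energy that comes to -46.1 kcal/mol in electronic energy between the separate, relaxed molecules of the two sides at B3LYP-D3(BJ)/def2-TZVP//B3LYP-D3(BJ)/def2-SVP in the gas phase. The third entry is a reaction energy that comes to -51.0 kcal/mol in electronic energy between the separate, relaxed molecules of the two sides at PBE0-D3(BJ)/def2-TZVP//B3LYP-D3(BJ)/def2-SVP in the gas phase. The fourth entry is a reaction energy that comes to -48.1 kcal/mol in electronic energy between the separate, relaxed molecules of the two sides at ωB97X-D/def2-TZVP//B3LYP-D3(BJ)/def2-SVP in the gas phase. The list closes with a reaction energy that comes to -50.0 kcal/mol in electronic energy between the separate, relaxed molecules of the two sides at M06-2X/6-31G(d)//B3LYP-D3(BJ)/def2-SVP in the gas phase.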